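In `C=[C:5]=[C:9](NC)[NH2:2]`, C9 stands at one end of two cumulated double bonds and bears two nitrogen groups: the amino group of N2, which holds H2, and a methylamino group. C5, the central carbon of that unit, has C9 on one side and a methylene end on the other. The partner `[CH2:1]=[CH2:7]` is ethylene, and each of C1 and C7 bears two hydrogens. The product `[H]/[N:2]=[C:9](\NC)[C:5](=C)[CH2:7][CH3:1]` tells what must change in this one step. C7-C5 forms, C1-H2 forms and N2-H2 breaks, with H2 passing from nitrogen to carbon. C9-N2 rises to a double bond. C9-C5 drops to a single bond, and C7-C1 drops to a single bond. At the saddle point the reacting atoms C1, C7, C5, C9, N2 and H2 form a ring of six atoms. This saddle point and the minima on both sides were optimised at B3LYP-D3(BJ)/def2-SVP in the gas phase; every other level here is a single point on those geometries. How high is the barrier at the level of the optimisation, and what value does each other level give? What follows is electronic energy at B3LYP-D3(BJ)/def2-SVP in the gas phase wherever nothing else is named, with each barrier counted from the separated molecules. The calculation arrives at a barrier of 12.2 kcal/mol in electronic energy above the separated molecules at B3LYP-D3(BJ)/def2-SVP in the gas phase. Single points on the same geometries then give a barrier of 17.7 kcal/mol in electronic energy above the separated molecules at B3LYP/def2-SVP//B3LYP-D3(BJ)/def2-SVP in the gas phase. Set against B3LYP-D3(BJ)/def2-SVP, B3LYP/def2-SVP//B3LYP-D3(BJ)/def2-SVP raises the barrier, counted from the separated molecules, by 5.5 kcal/mol, both in electronic energy in the gas phase. What value belongs to ωB97M-V/def2-TZVP, a level with another name in both of its parts? Single points there give a barrier of 20.7 kcal/mol in electronic energy above the separated molecules at ωB97M-V/def2-TZVP//B3LYP-D3(BJ)/def2-SVP in the gas phase. Set against B3LYP-D3(BJ)/def2-SVP, ωB97M-V/def2-TZVP//B3LYP-D3(BJ)/def2-SVP raises the barrier, counted from the separated molecules, by 8.6 kcal/mol, both in electronic energy in the gas phase.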